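Start with what sits on the reacting atoms. In `Br[c:3]1o[cH:9][cH:6][cH:1]1` the bromine stands on C3, next to the ring oxygen, and C9 on the other side of that oxygen carries a hydrogen. In `c1csc([CH:8]=[O:2])c1` the aldehyde carbon C8 is attached directly to a thiophene ring, and O2 is its carbonyl oxygen. C3-C8 forms and C9-O2 forms in the same step, through a ring of six reacting atoms at an exo transition state. C3-C1 drops to a single bond, C6-C9 drops to a single bond, C8-O2 drops to a single bond, and C1-C6 rises to a double bond. The product `Br[C@]12C=C[C@H](O[C@H]1c1cccs1)O2` is a bicycle with the old furan oxygen as a bridge.

The forecaster reasoned that the furan gives up its aromatic stabilisation when C3 and C9 become saturated. It reasoned that the carbonyl pi bond and the aldehyde's conjugation with the thiophene would be lost as well. To the forecaster an aldehyde without activation should be a reluctant partner for this ring. It therefore expected a hard climb, and it expected the two new single bonds to fall a little short of repaying what is given up.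

Before any energy, the convention: what follows is electronic energy at ωB97M-V/def2-TZVP on geometries from B3LYP-D3(BJ)/def2-SVP in the gas phase wherever nothing else is named, with each barrier counted from the separated molecules. For this saddle point the calculation finds a barrier of 26.3 kcal/mol in electronic energy above the separated molecules at ωB97M-V/def2-TZVP//B3LYP-D3(BJ)/def2-SVP in the gas phase. On the height, the blind forecast of 30.0 kcal/mol for the barrier in electronic energy above the separated molecules at ωB97M-V/def2-TZVP//B3LYP-D3(BJ)/def2-SVP in the gas phase lies 3.7 kcal/mol over the calculated value. The blind forecast of 3.0 kcal/mol for the reaction energy in electronic energy between the separate, relaxed molecules of the two sides at ωB97M-V/def2-TZVP//B3LYP-D3(BJ)/def2-SVP in the gas phase lies 0.1 kcal/mol under the calculated value and counts as a hit.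

That one saddle point carries several barriers, depending on the kind of energy. Zero-point energy is the vibrational energy that a molecule keeps even in its lowest state. With it included one gets a barrier of 27.3 kcal/mol in electronic energy with zero-point energy above the separated molecules at ωB97M-V/def2-TZVP//B3LYP-D3(BJ)/def2-SVP in the gas phase. Next comes a barrier of 26.7 kcal/mol in enthalpy above the separated molecules at ωB97M-V/def2-TZVP//B3LYP-D3(BJ)/def2-SVP in the gas phase. The following kind gives a barrier of 40.7 kcal/mol in free energy (harmonic, 1 atm) above the separated molecules at ωB97M-V/def2-TZVP//B3LYP-D3(BJ)/def2-SVP in the gas phase. As a shift, going from electronic energy to free energy (harmonic, 1 atm) at B3LYP-D3(BJ)/def2-SVP in the gas phase raises the barrier, counted from the separated molecules, by 14.4 kcal/mol. Treating the low modes differently leads to a barrier of 41.5 kcal/mol in free energy (low modes after Grimme, 1 atm) above the separated molecules at ωB97M-V/def2-TZVP//B3LYP-D3(BJ)/def2-SVP in the gas phase. Changing the standard state leaves a barrier of 38.8 kcal/mol in free energy (harmonic, 1 M) above the separated molecules at ωB97M-V/def2-TZVP//B3LYP-D3(BJ)/def2-SVP in the gas phase.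

Now the level of theory, on unchanged geometries: the barrier in electronic energy above the separated molecules in the gas phase, always with the saddle point and the minima on both sides as optimised at B3LYP-D3(BJ)/def2-SVP, comes to 25.5 kcal/mol at B3LYP-D3(BJ)/def2-SVP, 29.2 kcal/mol at B3LYP-D3(BJ)/def2-TZVP, 21.6 kcal/mol at PBE0-D3(BJ)/def2-SVP, 31.0 kcal/mol at ωB97X-D/def2-TZVP and 26.3 kcal/mol at ωB97M-V/def2-TZVP. Against the geometry's own level, set against B3LYP-D3(BJ)/def2-SVP, PBE0-D3(BJ)/def2-SVP//B3LYP-D3(BJ)/def2-SVP lowers the barrier, counted from the separated molecules, by 3.9 kcal/mol, both in electronic energy in the gas phase. At the other end, set against B3LYP-D3(BJ)/def2-SVP, ωB97X-D/def2-TZVP//B3LYP-D3(BJ)/def2-SVP raises the barrier, counted from the separated molecules, by 5.5 kcal/mol, both in electronic energy in the gas phase.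

Solvent models come at the end. For acetonitrile, going from the gas phase to the SMD (solvation model based on density) continuum model of acetonitrile at B3LYP-D3(BJ)/def2-SVP, in electronic energy, moves the barrier, counted from the separated molecules, by 0.2 kcal/mol, which counts as about the same. For toluene, going from the gas phase to the SMD (solvation model based on density) continuum model of toluene at B3LYP-D3(BJ)/def2-SVP, in electronic energy, moves the barrier, counted from the separated molecules, by 0.6 kcal/mol, which counts as about the same.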